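The bonds at issue in `C[C@@H:8]1[CH:2]=[C:7](c2ccco2)[CH2:4][C:3]1=[O:5]>>C/[CH:8]=[CH:2]\[C:7](c1ccco1)=[CH2:4].[C-:3]#[O+:5]` are C8-C3 and C4-C3: both break, and no bond forms. C3 leaves with O5 as carbon monoxide, and C3-O5 rises to a triple bond. The four carbon atoms left over from the ring, C8, C2, C7 and C4, stay joined as an open chain, with the methyl group on C8 and the furan ring on C7. C8-C2 rises to a double bond, as does C7-C4, and C2-C7 drops to a single bond.

As drawn, from left to right, this step is a cheletropic loss of carbon monoxide from a cyclic ketone to a diene.

How high is the saddle point between these structures? And when that height is quoted as one figure, what does the figure depend on: which kind of energy, which level of theory, which medium?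

Any answer has to state its terms first: barriers are counted from the reactant at its lowest located minimum; unless something else is named they are given in electronic energy, in the gas phase, at ωB97M-V/def2-TZVP//B3LYP-D3(BJ)/def2-SVP. For this saddle point the calculation gives a barrier in electronic energy above the reactant at its lowest located minimum at ωB97M-V/def2-TZVP//B3LYP-D3(BJ)/def2-SVP in the gas phase that comes to 60.5 kcal/mol.

The electronic energy is the first of several kinds in which one saddle point can be quoted. Zero-point energy yields a barrier in electronic energy with zero-point energy above the reactant at its lowest located minimum at ωB97M-V/def2-TZVP//B3LYP-D3(BJ)/def2-SVP in the gas phase that comes to 58.0 kcal/mol. Enthalpy is next, with a barrier in enthalpy above the reactant at its lowest located minimum at ωB97M-V/def2-TZVP//B3LYP-D3(BJ)/def2-SVP in the gas phase that comes to 58.4 kcal/mol. Free energy then brings a barrier in free energy (harmonic, 1 atm) above the reactant at its lowest located minimum at ωB97M-V/def2-TZVP//B3LYP-D3(BJ)/def2-SVP in the gas phase that comes to 57.6 kcal/mol. In the treatment of low modes after Grimme, the entropy of each vibration lies between that of a harmonic oscillator and that of a free rotor, the softer the vibration the closer to the rotor, while zero-point energy and enthalpy stay harmonic. Treated that way, the saddle point has a barrier in free energy (low modes after Grimme, 1 atm) above the reactant at its lowest located minimum at ωB97M-V/def2-TZVP//B3LYP-D3(BJ)/def2-SVP in the gas phase that comes to 57.6 kcal/mol. The standard state is the remaining choice among the kinds of energy. At the other standard state, the harmonic treatment gives a barrier in free energy (harmonic, 1 M) above the reactant at its lowest located minimum at ωB97M-V/def2-TZVP//B3LYP-D3(BJ)/def2-SVP in the gas phase that comes to 57.6 kcal/mol. The treatment after Grimme, at that same standard state, gives a barrier in free energy (low modes after Grimme, 1 M) above the reactant at its lowest located minimum at ωB97M-V/def2-TZVP//B3LYP-D3(BJ)/def2-SVP in the gas phase that comes to 57.6 kcal/mol.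

The geometries can stay as they are while the functional and the basis set are exchanged. With the saddle point and the minima on both sides kept as optimised at B3LYP-D3(BJ)/def2-SVP, the barrier in electronic energy above the reactant at its lowest located minimum in the gas phase comes to 57.4 kcal/mol at B3LYP-D3(BJ)/def2-SVP, 56.9 kcal/mol at B3LYP/6-31G(d), 53.8 kcal/mol at B3LYP-D3(BJ)/def2-TZVP, 58.2 kcal/mol at M06-2X/def2-TZVP and 60.5 kcal/mol at ωB97M-V/def2-TZVP. Against the geometry's own level, going from B3LYP-D3(BJ)/def2-SVP to B3LYP/6-31G(d)//B3LYP-D3(BJ)/def2-SVP, in electronic energy in the gas phase, moves the barrier, counted from the reactant at its lowest located minimum, by 0.5 kcal/mol, which counts as about the same. In the same comparison, going from B3LYP-D3(BJ)/def2-SVP to B3LYP-D3(BJ)/def2-TZVP//B3LYP-D3(BJ)/def2-SVP, in electronic energy in the gas phase, lowers the barrier, counted from the reactant at its lowest located minimum, by 3.5 kcal/mol. Finally within this comparison, going from B3LYP-D3(BJ)/def2-SVP to M06-2X/def2-TZVP//B3LYP-D3(BJ)/def2-SVP, in electronic energy in the gas phase, moves the barrier, counted from the reactant at its lowest located minimum, by 0.8 kcal/mol, which counts as about the same.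

The medium is the last setting varied, over two continuum models and two solvents. For one solvent, going from the gas phase to a conductor-like polarizable continuum model of acetonitrile at B3LYP-D3(BJ)/def2-SVP, in electronic energy, raises the barrier, counted from the reactant at its lowest located minimum, by 2.0 kcal/mol, and going from the gas phase to the SMD (solvation model based on density) continuum model of acetonitrile at B3LYP-D3(BJ)/def2-SVP, in electronic energy, raises the barrier, counted from the reactant at its lowest located minimum, by 3.5 kcal/mol. For the other, going from the gas phase to a conductor-like polarizable continuum model of toluene at B3LYP-D3(BJ)/def2-SVP, in electronic energy, raises the barrier, counted from the reactant at its lowest located minimum, by 1.1 kcal/mol, and going from the gas phase to the SMD (solvation model based on density) continuum model of toluene at B3LYP-D3(BJ)/def2-SVP, in electronic energy, raises the barrier, counted from the reactant at its lowest located minimum, by 2.7 kcal/mol.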